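`C[C:5](CO)=[CH2:1].Clc1ccc([C:2](=[O:8])[O:9][OH:6])cc1`

The alkene carbon C5 bears a methyl group and a hydroxymethyl group, and its double bond runs to the methylene end C1. In the peracid, the peroxy oxygen O6 carries H6 and is bound to O9. O9 sits on the carbonyl carbon C2, which also bears the carbonyl oxygen O8 and a para-chlorophenyl ring. The reaction is `C[C:5](CO)=[CH2:1].Clc1ccc([C:2](=[O:8])[O:9][OH:6])cc1>>C[C@:5]1(CO)[CH2:1][O:6]1.Clc1ccc([C:2]([OH:8])=[O:9])cc1`. As drawn, from left to right, this step is an epoxidation of an alkene by a peracid (the Prilezhaev reaction). Three bonds form, C1-O6, C5-O6 and H6-O8, and two break, O6-H6 and O6-O9. C1-C5 drops to a single bond, C2-O8 drops to a single bond, and O9-C2 rises to a double bond.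

From the structures one would expect O6 to pass to C1 and C5 in one motion. The forecaster expected the cleavage of O6-O9 and the migration of H6 to O8 to belong to the same transition state, and it concluded that the path would run in one stage. The forecaster reasoned that the weak O6-O9 bond and the much greater stability of the products should make the step strongly exothermic, and it judged that the transition state would be early. The forecaster reasoned that the free hydroxyl group should lower the barrier somewhat. It thought that the same group would also stabilize the complex of the two partners, and it reasoned that the para-chloro substituent should make the peracid a slightly better electrophile. The forecaster pictured the oxygen transfer as advanced before the proton moved, and it expected C1-O6 to change before H6-O8.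

The level is B3LYP-D3(BJ)/def2-SVP in the gas phase, the energies are given in electronic energy and a barrier is counted from the complex of the two partners, unless something else is named. By bond order is meant the Wiberg bond order in the IAO basis. Around O6 the atoms to look at are C1, C5, H6 and O9, and the point at 4% of the stretch of the path in which the bonds change has an electronic energy at B3LYP-D3(BJ)/def2-SVP in the gas phase of 10.7 kcal/mol above the complex of the two partners, with 2.39 Å for C1-O6 (bond order 0.10), 2.37 Å for C5-O6 (0.08), 1.85 Å for H6-O8 (0.07), 0.99 Å for O6-H6 (0.78), 1.57 Å for O6-O9 (0.82).

Where does the transition state lie? 24% of the stretch of the path in which the bonds change lies before the transition state. How high is the climb to it? The calculation gives a barrier of 23.7 kcal/mol above the complex of the two partners, in electronic energy at ωB97M-V/def2-TZVP//B3LYP-D3(BJ)/def2-SVP in the gas phase. The path itself has a barrier of 14.8 kcal/mol above the complex of the two partners, in electronic energy at B3LYP-D3(BJ)/def2-SVP in the gas phase. The blind forecast of 16.0 kcal/mol for the barrier in electronic energy above the complex of the two partners at B3LYP-D3(BJ)/def2-SVP in the gas phase lies 1.2 kcal/mol over the calculated value and counts as a hit.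

And how far have the bonds come at that point? The blind forecast that the transition state would be early holds: judged by how far the bond changes have come at the transition state, 21% on average (under 40% early, over 60% late), the transition state is early; the per cent of the stretch says where it lies on the way, which is another measure. For the shape of the path, the blind forecast that the path would run in one stage holds: the path has a single stage.

Do the bonds change together or one after the other? The forecast that C1-O6 would change before H6-O8 along the path holds: along the path C1-O6 changes before H6-O8. For the bond between the two oxygens, O6-O9 has made half of its change by 28% of the stretch of the path in which the bonds change. For the two carbon-oxygen bonds, C1-O6 has made half of its change by 38% of that stretch, and C5-O6 has made half of its change by 47% of that stretch. At H6, O6-H6 has made half of its change by 91% of that stretch, and H6-O8 has made half of its change by 92% of that stretch. Along the path O6-H6 and H6-O8 change together.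

Back at O6, with O9 and H6 in view, the point at 74% of the stretch of the path in which the bonds change has an electronic energy at B3LYP-D3(BJ)/def2-SVP in the gas phase of 15.5 kcal/mol below the complex of the two partners, with 1.55 Å for C1-O6 (bond order 0.83), 1.66 Å for C5-O6 (0.70), 1.63 Å for H6-O8 (0.21), 1.08 Å for O6-H6 (0.61), 2.31 Å for O6-O9 (0.04). From the point at 74% of that stretch the energy has 41.1 kcal/mol yet to fall to the minimum at the product end of the path. The step as a whole has a reaction energy that comes to -56.6 kcal/mol between the minima at the two ends of the path, in electronic energy at B3LYP-D3(BJ)/def2-SVP in the gas phase.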